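In `C[Si](C)(C)O[C@@H:4]1[C:6](C)=[CH:1][O:7]1>>C[Si](C)(C)O/[CH:4]=[C:6](\C)[CH:1]=[O:7]`, the saturated ring carbon C4 bears a trimethylsilyloxy group and one hydrogen, its ring neighbour C6 bears a methyl group, and C1 bears one hydrogen. The silicon carries three methyl groups and is joined to the ring through the oxygen on C4. The reactant is a four-membered ring of one oxygen and three carbons, with one carbon-carbon double bond and one stereogenic saturated carbon. Around that ring, C6 is double-bonded to C1, C1 is joined to O7, O7 is joined to C4, and C4 is joined to C6. O7 carries no group beyond its two ring carbons. The ring opens as O7-C4 breaks. In the same step, C1-C6 drops to a single bond, C6-C4 rises to a double bond, and O7-C1 rises to a double bond. The product is an open-chain unsaturated aldehyde: C1 is now the aldehyde carbon, and C4 is no longer stereogenic, being a doubly bonded carbon whose oxygen substituent is drawn trans to the aldehyde group across the new double bond.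

For this reaction's class there is a card (a summary in numbers, counted over reactions of one class), made from 54 reactions that we computed ourselves; as drawn, each is a four-electron ring opening of a 2H-oxete; without exception they start from a 2H-oxete with a group at position 2, the saturated carbon, a 3-methyl or 4-methyl-2H-oxete with a group at position 2, a 2-methyl-2H-oxete with a group at position 3 or 4, or a 2H-oxete with a trifluoromethyl group at position 4 and a group at position 2; of each the card counts the path that forms the new stereogenic double bond in the (E) form. At ωB97M-V/def2-TZVP//B3LYP-D3(BJ)/def2-SVP in the gas phase, all energies are electronic; a barrier counts from the minimum at the reactant end of the path. The card's barriers have a median of 21.2 kcal/mol; eight of ten lie between 15.2 kcal/mol and 27.5 kcal/mol. The card's test on itself: each member is left out in turn and given the median of the others; the mean absolute error is 3.9 kcal/mol, and 31% of the estimates lie within two kcal/mol. For this reaction the estimate, the median of the other members, is 21.3 kcal/mol. Calculated, this reaction's barrier is 17.4 kcal/mol. Held against the range that eight in ten of the card's barriers fill, this barrier lies inside it. The estimate stands 3.9 kcal/mol too high, which is about as large as the 3.9 kcal/mol that the card errs by on the mean. At the saddle point, O7-C4: between 1.96 Å and 2.01 Å in eight of ten of the card's reactions, 1.98 Å by the card's estimate, 2.00 Å in the calculation.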